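I take the drawing as it stands: `c1c(ccc(Cl)c1C(F)(F)F)NC(=O)NC1CCN(C(=O)[CH:2]=[CH2:9])CC1.c1([C:8]#[N+:6][O-:7])ccc(cc1)F>>c1c(Cl)c(cc(c1)NC(=O)NC1CCN(CC1)C(=O)[C@H:2]1[CH2:9][C:8](c2ccc(cc2)F)=[N:6][O:7]1)C(F)(F)F`. The forecaster thought at once of a single step with two uneven new bonds. The forecaster was shown the drawings, the changing bonds, the method and the questions, and no number. As drawn, the step is a cycloaddition of a nitrile oxide to a terminal alkene.

I read the drawing for myself. The nitrile oxide carries C8, N6 and O7 in a row, and C8 bears the fluorophenyl ring. The alkene carbons are C2 and C9, and C2 bears the amide carbonyl. C9-C8 forms. C2-O7 forms. The product carries a five-membered ring.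

Now the forecaster's contacts. The forecaster reasoned that C9 would be the open terminal carbon with a large orbital coefficient. The forecaster reasoned that C8 would have to bend away from linearity early, so C9-C8 should be the shorter contact. The forecaster expected C2-O7 to be the longer contact. It judged that the amide group on C2 would keep O7 further off.

Then the forecaster's height. The forecaster argued that the tertiary amide would activate the alkene only modestly since its nitrogen would donate into the carbonyl. The forecaster assumed that conjugation with the amide and the aryl group would lower the barrier of an unactivated alkene. The forecaster reasoned that the distant urea and the chlorinated ring could add attractive contact with the dipole in the gas phase.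

Now I open the calculation. The origin of the energies and structures is a neural network potential, OrbMol v2. The potential imitates ωB97M-V/def2-TZVPD. Energies and geometries both carry a correction from a small network taught on like steps at the potential's target DFT level. Values are gas-phase electronic energy, measured from the separated molecules.

I commit to the height. The computation gives a barrier of 3.5 kcal/mol. The blind forecast of 8.0 kcal/mol for the barrier turned out 4.5 kcal/mol too high. Across the whole step I write down a -54.9 kcal/mol reaction energy between the separated, relaxed molecules of both sides. A single initial conformer underlies the barrier.

Bond orders (Wiberg) and charges are from GFN2-xTB. I ask how far the bonds have come. The saddle point has a bond order of 0.27 for C9-C8 at the saddle point and a bond order of 0.18 for C2-O7. For the bonds within the partners I find a bond order of 1.66 for C9-C2, a bond order of 2.06 for C8-N6 and a bond order of 1.35 for N6-O7.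

Now the charge. The substrate has given up electron density at the transition state, and the fluorophenyl nitrile oxide has taken up electron density at the saddle point.

The lengths remain. The product has C9-C8 at 1.51 Å at the end of the path and C2-O7 measuring 1.45 Å at the path's product end. The saddle point has C9-C8 at 2.19 Å. The forecast of 2.22 Å for C9-C8 lay 0.03 Å too long. Beside it stands C2-O7 measuring 2.27 Å at the saddle. The guess of 2.42 Å for C2-O7 was 0.15 Å too long.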